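Start with what hangs on the reacting atoms. In `COC(=O)[C:8](C#N)=[N+:3]=[N-:5]` the carbon C8 carries a methyl ester group and a cyano group, and it is joined to N3, which in turn holds the end nitrogen N5. The drawing puts a positive formal charge on N3 and a negative one on N5. The other molecule, `N#C[C:6]#[CH:2]`, is an alkyne: C6 bears a cyano group and C2 bears only a hydrogen.

The product `COC(=O)[C@@:8]1(C#N)[N:3]=[N:5][C:6](C#N)=[CH:2]1` tells which ends meet. C8-C2 forms and N5-C6 forms, so two new bonds close a ring made of C8, N3, N5, C6 and C2. Inside that ring C8-N3 drops to a single bond, and the triple bond C2-C6 is left as a double bond. C8 keeps both of its groups and becomes a carbon with four different neighbours. At the saddle point the reacting atoms form a ring of five atoms, and the calculation describes the ester carbonyl group as s-trans to the reacting C8-N3 double bond.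

Any barrier quoted for this step belongs to some level of theory. The saddle point and the minima on both sides were optimised at B3LYP-D3(BJ)/def2-SVP, and every other level named below is a single point on those geometries. How high is the barrier at each level? What does each level give for the reaction energy? How large is each shift against the level of the geometry?

A word on conventions comes in front of the energies: unless something else is named, an energy here is an electronic energy at B3LYP-D3(BJ)/def2-SVP in the gas phase, and a barrier is counted from the separated molecules. For the climb to the saddle point, the barrier in electronic energy above the separated molecules in the gas phase, always with the saddle point and the minima on both sides as optimised at B3LYP-D3(BJ)/def2-SVP, comes to 16.5 kcal/mol at B3LYP-D3(BJ)/def2-SVP, 21.3 kcal/mol at B3LYP/6-31G(d), 14.9 kcal/mol at B3LYP-D3(BJ)/6-31G(d), 20.7 kcal/mol at M06-2X/6-311+G(d,p) and 20.2 kcal/mol at ωB97X-D/def2-SVP.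

Next the reaction energies, in the same order of levels. The level of the geometry yields a reaction energy in electronic energy between the separate, relaxed molecules of the two sides at B3LYP-D3(BJ)/def2-SVP in the gas phase that comes to -33.7 kcal/mol. With the next level one finds a reaction energy in electronic energy between the separate, relaxed molecules of the two sides at B3LYP/6-31G(d)//B3LYP-D3(BJ)/def2-SVP in the gas phase that comes to -31.2 kcal/mol. Then comes a reaction energy in electronic energy between the separate, relaxed molecules of the two sides at B3LYP-D3(BJ)/6-31G(d)//B3LYP-D3(BJ)/def2-SVP in the gas phase that comes to -37.5 kcal/mol. The fourth level returns a reaction energy in electronic energy between the separate, relaxed molecules of the two sides at M06-2X/6-311+G(d,p)//B3LYP-D3(BJ)/def2-SVP in the gas phase that comes to -34.9 kcal/mol. The fifth has a reaction energy in electronic energy between the separate, relaxed molecules of the two sides at ωB97X-D/def2-SVP//B3LYP-D3(BJ)/def2-SVP in the gas phase that comes to -39.7 kcal/mol.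

Now the shifts of the barrier against the level of the geometry. In electronic energy in the gas phase, the change from B3LYP-D3(BJ)/def2-SVP to B3LYP/6-31G(d)//B3LYP-D3(BJ)/def2-SVP raises the barrier, counted from the separated molecules, by 4.8 kcal/mol. In electronic energy in the gas phase, the change from B3LYP-D3(BJ)/def2-SVP to B3LYP-D3(BJ)/6-31G(d)//B3LYP-D3(BJ)/def2-SVP lowers the barrier, counted from the separated molecules, by 1.6 kcal/mol. In electronic energy in the gas phase, the change from B3LYP-D3(BJ)/def2-SVP to M06-2X/6-311+G(d,p)//B3LYP-D3(BJ)/def2-SVP raises the barrier, counted from the separated molecules, by 4.2 kcal/mol. In electronic energy in the gas phase, the change from B3LYP-D3(BJ)/def2-SVP to ωB97X-D/def2-SVP//B3LYP-D3(BJ)/def2-SVP raises the barrier, counted from the separated molecules, by 3.6 kcal/mol.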